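In `[N-:2]=[N+:4]=[N:9][C:5](=O)[c:7]1ccc(C(F)(F)F)cc1` the carbonyl carbon C5 has three neighbours: the oxygen, the ring carbon C7 and the nitrogen N9. N9 opens the azide chain, which runs on through N4 to the terminal N2. The six-membered ring bears a trifluoromethyl group opposite C7. As drawn, from left to right, this step is a Curtius rearrangement.

Setting the two sides of the drawn reaction against each other locates the changes. The ring is bonded to C5 on the left and to N9 on the right: C7-C5 breaks and C7-N9 forms. N9-N4 breaks as well. C5-N9 rises to a double bond. The atoms N4 and N2 depart as `N#N`, and the remaining atoms make up `O=C=Nc1ccc(C(F)(F)F)cc1`.

The saddle point of this step and the minima on both sides were optimised at B3LYP-D3(BJ)/def2-SVP in the gas phase, and every other level named here is a single point on those geometries. How high is the barrier at the geometry's own level, and how far does the number differ at the others?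

Throughout, energies are given in electronic energy at B3LYP-D3(BJ)/def2-SVP in the gas phase, unless something else is named, and a barrier is counted from the reactant at its lowest located minimum. The first change of level keeps the basis set: in electronic energy in the gas phase, the change from B3LYP-D3(BJ)/def2-SVP to B3LYP/def2-SVP//B3LYP-D3(BJ)/def2-SVP moves the barrier, counted from the reactant at its lowest located minimum, by 0.4 kcal/mol, which counts as about the same. In the second, the basis set is what changes: in electronic energy in the gas phase, the change from B3LYP-D3(BJ)/def2-SVP to B3LYP-D3(BJ)/def2-TZVP//B3LYP-D3(BJ)/def2-SVP lowers the barrier, counted from the reactant at its lowest located minimum, by 6.8 kcal/mol. In the third, functional and basis set both differ from those of the geometry's level: in electronic energy in the gas phase, the change from B3LYP-D3(BJ)/def2-SVP to ωB97X-D/def2-TZVP//B3LYP-D3(BJ)/def2-SVP lowers the barrier, counted from the reactant at its lowest located minimum, by 4.5 kcal/mol.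

What remains is the height itself at each of these levels. On the geometries optimised at B3LYP-D3(BJ)/def2-SVP, the saddle point's and those of the minima on both sides, the barrier in electronic energy above the reactant at its lowest located minimum in the gas phase comes to 41.1 kcal/mol at B3LYP-D3(BJ)/def2-SVP, 40.7 kcal/mol at B3LYP/def2-SVP, 34.2 kcal/mol at B3LYP-D3(BJ)/def2-TZVP and 36.6 kcal/mol at ωB97X-D/def2-TZVP.

The other end of the step is the pair of separate products, set against the starting azide. The calculation assigns the whole step a reaction energy in electronic energy between the separate, relaxed molecules of the two sides at B3LYP-D3(BJ)/def2-SVP in the gas phase that comes to -44.8 kcal/mol. Next comes a reaction energy in electronic energy between the separate, relaxed molecules of the two sides at B3LYP/def2-SVP//B3LYP-D3(BJ)/def2-SVP in the gas phase that comes to -47.9 kcal/mol. The same molecules then yield a reaction energy in electronic energy between the separate, relaxed molecules of the two sides at B3LYP-D3(BJ)/def2-TZVP//B3LYP-D3(BJ)/def2-SVP in the gas phase that comes to -49.6 kcal/mol. The fourth entry for this step is a reaction energy in electronic energy between the separate, relaxed molecules of the two sides at ωB97X-D/def2-TZVP//B3LYP-D3(BJ)/def2-SVP in the gas phase that comes to -51.6 kcal/mol.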